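`C1CC1[N+:6](=[CH2:7])[O-:4].FC(F)[C:9]#[CH:2]`

The ring where the bonds change has five atoms, C7, N6, O4, C2 and C9, and it is still open on the left of `C1CC1[N+:6](=[CH2:7])[O-:4].FC(F)[C:9]#[CH:2]>>FC(F)[C:9]1=[CH:2][O:4][N:6](C2CC2)[CH2:7]1`. One molecule supplies a three-atom chain: C7 is a methylene end double-bonded to N6, and O4 is single-bonded to N6. N6 carries the formal positive charge and O4 the formal negative charge. A cyclopropyl group sits on N6, the middle atom of that chain. The other molecule supplies a carbon-carbon triple bond between C9 and C2. C2 is the end carbon and bears one hydrogen, while C9 bears a difluoromethyl group. Now the changes at these atoms. C7-C9 forms, joining the methylene end to the carbon with the difluoromethyl group. O4-C2 forms, joining the oxygen to the carbon with the hydrogen. C7-N6 drops to a single bond, and C9-C2 drops to a double bond. The closed ring carries no formal charge, and N6 now has three single bonds. The numbers of 39 reactions of our own computing, each, as drawn, a 1,3-dipolar cycloaddition of a nitrone to an alkyne, stand together on a card (a summary in numbers, counted over reactions of one class) of this reaction's class; all of them pair a nitrone with a terminal alkyne; of each the card counts the path that bonds the substituted carbon of the alkyne to the carbon end of the dipole. At ωB97M-V/def2-TZVP//B3LYP-D3(BJ)/def2-SVP in the gas phase, all energies are electronic; a barrier counts from the separated molecules. Eight of ten barriers of the card lie between 9.1 kcal/mol and 13.7 kcal/mol; the median is 11.8 kcal/mol. With each member left out in turn, the median of the others misses its barrier by 1.8 kcal/mol on the mean and comes within two kcal/mol for 62% of them. Made without this reaction, the estimate is 11.8 kcal/mol. The calculation on this reaction itself puts the barrier at 9.7 kcal/mol. That lies inside the span of the card's middle eight tenths. The estimate stands 2.1 kcal/mol too high, which is about as large as the 1.8 kcal/mol that the card errs by on the mean. At the saddle point, C7-C9: between 2.16 Å and 2.26 Å in eight of ten of the card's reactions, 2.23 Å by the card's estimate, 2.20 Å in the calculation; O4-C2: between 1.98 Å and 2.12 Å in eight of ten of the card's reactions, 2.08 Å by the card's estimate, 2.08 Å in the calculation.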